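Let us begin with what is drawn in `C=C/[CH:9]=[CH:6]\[CH:8]=[CH:3]/[CH2:1]N(C)C`. The dimethylamino group sits on C1, the carbon that carries H1. C1 is joined to C3, and C3 is double-bonded to C8. Further along the chain, C8 is joined to C6, C6 is double-bonded to C9, and C9 carries a vinyl group. In `C=C[CH2:9]/[CH:6]=[CH:8]\[CH:3]=[CH:1]\N(C)C` we find the former H1 on C9 and the nitrogen group on a doubly bonded C1. So H1-C9 forms and H1-C1 breaks. C1-C3 rises to a double bond, and so does C8-C6. C3-C8 drops to a single bond, and so does C6-C9.

What should the nitrogen do to this shift? The forecaster reasoned that the migrating hydrogen would carry partial positive character above a somewhat electron-rich carbon array. It reasoned that the nitrogen lone pair on C1 would donate into that array and noticeably lower the barrier against a plain pentadiene shift.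

The forecaster also compared the two ends. It reasoned that the product would lose one alkene-alkene conjugation from the triene of the reactant. It expected that loss to be roughly paid back by enamine conjugation and by what it mistook for a more substituted double bond at C1 (in fact disubstituted, just like the internal double bonds of the reactant). The step should then be close to thermoneutral and slightly downhill.

Now we need energies on the board. Barriers are counted from the reactant at its lowest located minimum; unless something else is named they are given in electronic energy, in the gas phase, at ωB97M-V/def2-TZVP//B3LYP-D3(BJ)/def2-SVP. For the passage of H1 from C1 to C9, the calculation gives a barrier in electronic energy above the reactant at its lowest located minimum at ωB97M-V/def2-TZVP//B3LYP-D3(BJ)/def2-SVP in the gas phase that comes to 37.4 kcal/mol. The blind forecast of 29.0 kcal/mol for the barrier in electronic energy above the reactant at its lowest located minimum at ωB97M-V/def2-TZVP//B3LYP-D3(BJ)/def2-SVP in the gas phase lies 8.4 kcal/mol under the calculated value.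

Next we compare the two ends of the step, where we arrive at a reaction energy of -4.4 kcal/mol in electronic energy between the separate, relaxed molecules of the two sides at ωB97M-V/def2-TZVP//B3LYP-D3(BJ)/def2-SVP in the gas phase. The blind forecast of -2.0 kcal/mol for the reaction energy in electronic energy between the separate, relaxed molecules of the two sides at ωB97M-V/def2-TZVP//B3LYP-D3(BJ)/def2-SVP in the gas phase lies 2.4 kcal/mol over the calculated value.

Let us now put the whole row of barriers on the board. Keeping the structures of the saddle point and of the minima on both sides as B3LYP-D3(BJ)/def2-SVP gave them, the barrier in electronic energy above the reactant at its lowest located minimum in the gas phase is 34.5 kcal/mol at B3LYP-D3(BJ)/def2-SVP, 37.3 kcal/mol at M06-2X/6-311+G(d,p), 32.9 kcal/mol at PBE0-D3(BJ)/def2-TZVP, 37.0 kcal/mol at ωB97X-D/def2-TZVP and 37.4 kcal/mol at ωB97M-V/def2-TZVP. We can take them one at a time against the level of the geometries. In electronic energy in the gas phase, the change from B3LYP-D3(BJ)/def2-SVP to M06-2X/6-311+G(d,p)//B3LYP-D3(BJ)/def2-SVP raises the barrier, counted from the reactant at its lowest located minimum, by 2.8 kcal/mol. Next on the board, in electronic energy in the gas phase, the change from B3LYP-D3(BJ)/def2-SVP to PBE0-D3(BJ)/def2-TZVP//B3LYP-D3(BJ)/def2-SVP lowers the barrier, counted from the reactant at its lowest located minimum, by 1.6 kcal/mol. And for the remaining comparison, in electronic energy in the gas phase, the change from B3LYP-D3(BJ)/def2-SVP to ωB97X-D/def2-TZVP//B3LYP-D3(BJ)/def2-SVP raises the barrier, counted from the reactant at its lowest located minimum, by 2.5 kcal/mol.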